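Let us put the step on the board, `O=C1CC/[N+:3](=[CH:1]/C2CC2)[N-:9]1.C[CH:2]=[O:4]>>C[C@H:2]1[C@@H:1](C2CC2)[N:3]2CCC(=O)[N:9]2[O:4]1`, and name what has to change: C1-C2 and N9-O4 are the two new bonds. C1-N3 drops to a single bond, and C2-O4 drops to a single bond.

Now we read the left side. The first molecule is a five-membered ring that holds two nitrogens, a carbonyl group and two methylene groups. N3 bears the formal positive charge and N9 the formal negative one, and C1, double-bonded to N3, carries the cyclopropyl ring. In the other molecule, C2 carries the methyl group and is double-bonded to O4.

The step drawn here, read from left to right, is a 1,3-dipolar cycloaddition of an azomethine imine to a carbonyl group. This way round is one of two ways in which these two partners could add; calculation alone does not settle which way such partners take in an experiment.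

The saddle point has the exo shape. We take it, with the minima on both sides, as optimised at B3LYP-D3(BJ)/def2-SVP in the gas phase, and every other level here is a single point on those geometries. How high is the barrier at each of these levels? What does each give for the reaction energy? How far does each barrier stand from the one at the geometry's own level?

We need an energy now, and a convention for it. The level is B3LYP-D3(BJ)/def2-SVP in the gas phase, the energies are given in electronic energy and a barrier is counted from the separated molecules, unless something else is named. Our starting figure on the board is a barrier that comes to 22.9 kcal/mol in electronic energy above the separated molecules at B3LYP-D3(BJ)/def2-SVP in the gas phase. The first single point brings a barrier that comes to 30.2 kcal/mol in electronic energy above the separated molecules at B3LYP/def2-SVP//B3LYP-D3(BJ)/def2-SVP in the gas phase. With the second we write down a barrier that comes to 26.4 kcal/mol in electronic energy above the separated molecules at M06-2X/6-311+G(d,p)//B3LYP-D3(BJ)/def2-SVP in the gas phase. The third delivers a barrier that comes to 28.4 kcal/mol in electronic energy above the separated molecules at M06-2X/def2-TZVP//B3LYP-D3(BJ)/def2-SVP in the gas phase. The fourth gives us a barrier that comes to 23.0 kcal/mol in electronic energy above the separated molecules at ωB97X-D/def2-SVP//B3LYP-D3(BJ)/def2-SVP in the gas phase. The fifth and final one brings a barrier that comes to 27.0 kcal/mol in electronic energy above the separated molecules at ωB97X-D/def2-TZVP//B3LYP-D3(BJ)/def2-SVP in the gas phase.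

Now the other end of the path. Our list opens with a reaction energy that comes to 16.3 kcal/mol in electronic energy between the separate, relaxed molecules of the two sides at B3LYP-D3(BJ)/def2-SVP in the gas phase. The first single point brings a reaction energy that comes to 23.0 kcal/mol in electronic energy between the separate, relaxed molecules of the two sides at B3LYP/def2-SVP//B3LYP-D3(BJ)/def2-SVP in the gas phase. The second entry on the list is a reaction energy that comes to 13.2 kcal/mol in electronic energy between the separate, relaxed molecules of the two sides at M06-2X/6-311+G(d,p)//B3LYP-D3(BJ)/def2-SVP in the gas phase. Then comes a reaction energy that comes to 14.0 kcal/mol in electronic energy between the separate, relaxed molecules of the two sides at M06-2X/def2-TZVP//B3LYP-D3(BJ)/def2-SVP in the gas phase. We add a reaction energy that comes to 9.2 kcal/mol in electronic energy between the separate, relaxed molecules of the two sides at ωB97X-D/def2-SVP//B3LYP-D3(BJ)/def2-SVP in the gas phase. The list closes with a reaction energy that comes to 14.6 kcal/mol in electronic energy between the separate, relaxed molecules of the two sides at ωB97X-D/def2-TZVP//B3LYP-D3(BJ)/def2-SVP in the gas phase.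

Let us go back to the barriers and take the shifts, in the same order of levels. For the first single point, with B3LYP-D3(BJ)/def2-SVP as the reference, B3LYP/def2-SVP//B3LYP-D3(BJ)/def2-SVP gives a barrier, counted from the separated molecules, that is 7.3 kcal/mol higher, in electronic energy in the gas phase. For the second, with B3LYP-D3(BJ)/def2-SVP as the reference, M06-2X/6-311+G(d,p)//B3LYP-D3(BJ)/def2-SVP gives a barrier, counted from the separated molecules, that is 3.5 kcal/mol higher, in electronic energy in the gas phase. Turning to the third, with B3LYP-D3(BJ)/def2-SVP as the reference, M06-2X/def2-TZVP//B3LYP-D3(BJ)/def2-SVP gives a barrier, counted from the separated molecules, that is 5.5 kcal/mol higher, in electronic energy in the gas phase. For the fourth, with B3LYP-D3(BJ)/def2-SVP as the reference, ωB97X-D/def2-SVP//B3LYP-D3(BJ)/def2-SVP moves the barrier, counted from the separated molecules, by no more than 0.1 kcal/mol, in electronic energy in the gas phase: the two values count as about the same. And for the fifth, with B3LYP-D3(BJ)/def2-SVP as the reference, ωB97X-D/def2-TZVP//B3LYP-D3(BJ)/def2-SVP gives a barrier, counted from the separated molecules, that is 4.1 kcal/mol higher, in electronic energy in the gas phase.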